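Student: Which bonds change when this ring gives up carbon dioxide, and how high is the barrier of the step?

Tutor: Begin with the groups on the five-membered ring of the reactant, as drawn in `C[c:5]1[n:2][n:1](-c2ccccc2Cl)[c:7](=O)[o:4]1>>C[C:5]#[N+:2][N-:1]c1ccccc1Cl.O=[C:7]=[O:4]`. The step drawn here, read from left to right, is a loss of carbon dioxide from a 1,3,4-oxadiazol-2(3H)-one to a nitrile imine. A methyl group sits on C5, the ring carbon bonded to both N2 and O4. N1 carries a phenyl group with a chlorine on the carbon adjacent to the point of attachment, and N1 is also bonded to C7. C7 is the carbonyl carbon: it bears an oxygen outside the ring through a double bond, and its other ring neighbour is O4. N2 and O4 carry no substituent. Around the ring the atoms run C5, N2, N1, C7, O4.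

Two ring bonds break in this step: C5-O4 and N1-C7. Those two cuts divide the ring into two fragments. One fragment holds C7, O4 and the carbonyl oxygen, and it leaves as carbon dioxide, `O=[C:7]=[O:4]`, in which C7-O4 is a double bond. The other fragment holds C5, N2 and N1 with their groups, and this is the nitrile imine `C[C:5]#[N+:2][N-:1]c1ccccc1Cl`. What is new in it is the triple bond C5-N2, with the methyl group on C5 and nothing further on N2, a formal positive charge on N2, and a formal negative charge on N1, which keeps the chlorophenyl group.

Barriers from the reactant at its lowest located minimum, in electronic energy, in the gas phase, on geometries optimised at B3LYP-D3(BJ)/def2-SVP. The barrier of this step: 55.9 kcal/mol at M06-2X/def2-TZVP; 57.0 kcal/mol at ωB97M-V/def2-TZVP; the move, +1.1 kcal/mol. For that change the class's median is +0.7 kcal/mol over 54 steps computed alike; eight of ten lie between +0.5 kcal/mol and +1.4 kcal/mol; this step lies inside that span. In eight of ten or more of these steps the class's median, added to the barrier at M06-2X/def2-TZVP, gave the barrier at ωB97M-V/def2-TZVP to within 0.7 kcal/mol: on a next step of the class computed alike allow for that much. For this step the sum is 56.6 kcal/mol and the barrier at ωB97M-V/def2-TZVP 57.0 kcal/mol: 0.4 kcal/mol apart, within the allowance; taken as it is, the barrier at M06-2X/def2-TZVP misses that at ωB97M-V/def2-TZVP by 1.1 kcal/mol; this step is one of the 54 steps counted.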